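The forecaster thought the two structures a poorly matched pair. The step as drawn is `O=[N+]([O-])/[CH:8]=[CH:1]/[CH:9]=[CH2:4].c1cc(C[CH:3]=[O:5])ccn1>>O=[N+]([O-])[C@@H:8]1[CH:1]=[CH:9][CH2:4][O:5][C@H:3]1Cc1ccncc1`. As drawn, from left to right, this step is a hetero-Diels-Alder reaction of a diene with a heterodienophile. Partner A is `[CH2:4]=[CH:9]/[CH:1]=[CH:8]/[N+](=O)[O-]`, which bears C1, C4, C8 and C9, and partner B is `[O:5]=[CH:3]Cc1ccncc1`, which bears C3 and O5. The drawing fixes which bonds change. C8-C3 and C4-O5 form, and they close a six-membered ring made of O5, C3, C8, C1, C9 and C4. C3-O5 drops to a single bond, as do C8-C1 and C9-C4, while C1-C9 gains double-bond character. The nitro group stays on C8, and C3 keeps the methylene arm that carries the pyridine ring.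

The forecaster reasoned that the nitro group would drain electron density from partner A and lower both of its frontier orbitals. Partner B was expected to be an electron-poor two-atom partner too, with no donor to raise its filled orbital. The forecaster concluded that the orbital interaction would be weak and that the barrier would stand above that of an all-carbon case. The forecaster argued that the nitro group would make the remote end C4 the electrophilic site of the diene. O5 should therefore lead the attack there with its lone pair. C8-C3 was expected to lag, because the forecaster thought the nitro group would leave C8 electron-poor. At the transition state C4-O5 should therefore be clearly shorter than C8-C3. The forecaster judged the step only modestly exothermic for so mismatched a pair, and it expected the transition state near the middle of the path.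

The height of the climb is the place to begin. Unless something else is named, an energy here is an electronic energy at ωB97M-V/def2-TZVP on geometries from B3LYP-D3(BJ)/def2-SVP in the gas phase and a barrier is counted from the separated molecules. Both molecules have to deform to reach the saddle point, and the electronic distortion energy of partner B at B3LYP-D3(BJ)/def2-SVP in the gas phase, 11.0 kcal/mol, is smaller than that of partner A, 27.3 kcal/mol. Against that cost stands the attraction between the deformed partners, and the 27.3 kcal/mol of electronic energy to distort partner A, the 11.0 kcal/mol of electronic energy to distort partner B and the electronic interaction energy of -24.4 kcal/mol between them add up to the barrier of 13.9 kcal/mol in electronic energy above the separated molecules at B3LYP-D3(BJ)/def2-SVP in the gas phase. Across the frontier orbitals, the calculation places the HOMO of partner B at -6.9 eV at B3LYP-D3(BJ)/def2-SVP and the LUMO of partner A at -2.9 eV at B3LYP-D3(BJ)/def2-SVP. The gap from the HOMO of partner A to the LUMO of partner B at B3LYP-D3(BJ)/def2-SVP, 6.5 eV, is larger than the gap from the HOMO of partner B to the LUMO of partner A at B3LYP-D3(BJ)/def2-SVP, 4.0 eV. On the stated convention, the step faces a barrier that comes to 20.7 kcal/mol above the separated molecules, in electronic energy at ωB97M-V/def2-TZVP//B3LYP-D3(BJ)/def2-SVP in the gas phase. The blind forecast of 33.0 kcal/mol for the barrier in electronic energy above the separated molecules at ωB97M-V/def2-TZVP//B3LYP-D3(BJ)/def2-SVP in the gas phase was 12.3 kcal/mol too high. For the whole step the calculation has a reaction energy that comes to -29.4 kcal/mol between the separate, relaxed molecules of the two sides, in electronic energy at ωB97M-V/def2-TZVP//B3LYP-D3(BJ)/def2-SVP in the gas phase.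

The structure at the top of the climb has a single imaginary frequency of 515i cm-1. For the new carbon-carbon bond, the optimised structure has C8-C3 measuring 2.15 Å at the transition state, set beside C8-C3 measuring 1.55 Å at the product end of the path. The blind forecast of 2.40 Å for C8-C3 at the transition state was 0.25 Å too long. On the carbon-oxygen side, the geometry shows C4-O5 measuring 1.93 Å, set beside C4-O5 measuring 1.41 Å at the product end of the path. The blind forecast of 2.00 Å for C4-O5 at the transition state was 0.07 Å too long, which counts as a hit.

How far have the bonds come at this point? By bond order is meant the Wiberg bond order in the IAO basis, by charge the IAO charge, at B3LYP-D3(BJ)/def2-SVP. The saddle point has C8-C3 with a bond order of 0.39 at the transition state and C4-O5 with a bond order of 0.41. Within the old framework it has C1-C9 with a bond order of 1.48, C8-C1 with a bond order of 1.36 and C9-C4 with a bond order of 1.39, and the carbonyl stands at C3-O5 with a bond order of 1.46. C8-C3 has covered 41% of the way to its product bond order, and C4-O5 has covered 42% of the way to its product bond order. Of the stretching of the two forming bonds in the imaginary mode, C8-C3 makes up 50%. C4-O5 and C8-C3 are about equally far along at the transition state, and the path has a single stage. On average the two forming bonds stand at 42% of their change in bond order at the transition state. The blind forecast that the transition state would be central holds: the transition state is central.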